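`C[CH:8]=[C:5]=O.COC(OC)[CH:3]=[O:4]`

Take the two bonds you have to make, C8-C3 and C5-O4, and read them off the drawing: `C[CH:8]=[C:5]=O.COC(OC)[CH:3]=[O:4]>>COC(OC)[C@@H:3]1[C@H:8](C)[C:5](=O)[O:4]1`. As drawn, from left to right, this step is a [2+2] cycloaddition of a ketene with a carbonyl compound to a beta-lactone. What are you looking at on the left? `C[CH:8]=[C:5]=O` is the ketene: C8 is double-bonded to C5, and C5 carries a doubly bound oxygen as well. A methyl group and one hydrogen sit on C8. Its partner, `COC([CH:3]=[O:4])OC`, is an aldehyde: C3 is double-bonded to O4, with one hydrogen on C3 and a carbon bearing two methoxy groups beside it. And on the right? One molecule, `COC(OC)[C@H:3]1[O:4][C:5](=O)[C@H:8]1C`, which holds a four-membered ring. Where do its atoms come from? Two come from each partner: C8 and C5 from the ketene, C3 and O4 from the aldehyde. C8-C3 is a new bond, carbon to carbon, and it joins the methyl-bearing end of the ketene to the carbon of the aldehyde. C5-O4 is a new bond too, and it joins the central carbon of the ketene to the oxygen of the aldehyde. What is gone, then? No pair of atoms comes apart in the drawing; what goes is one bond of each double bond. C8-C5 drops to a single bond. C3-O4 drops to a single bond. Now look at C3 and C8: each is a stereocentre in the product, drawn with a set configuration, and neither is one in the reactants. The level is B3LYP-D3(BJ)/def2-SVP in the gas phase, for geometries and harmonic frequencies too; in this class two molecules become one; both reaction energies are differences between the separate, relaxed molecules of the two sides, product side less reactant side; free energies are for ideal gases at 298.15 K, each species at 1 atm. This step's reaction energy is -38.3 kcal/mol in electronic energy and -19.4 kcal/mol in free energy: a correction of +18.9 kcal/mol. The entropy term alone comes to +15.1 kcal/mol: the product is one molecule where two moved and turned freely, and that motion is now vibration; the rest of the correction, +3.8 kcal/mol, is zero-point energy and thermal enthalpy. Leaving the class aside and counting all 22,021 computed steps in which two molecules become one, none larger than 28 non-hydrogen atoms, the median of the corrections is +18.1 kcal/mol and four in five fall between +16.1 kcal/mol and +19.7 kcal/mol; where no class is known, add 18.1 kcal/mol to the electronic reaction energy and keep a margin of 2.0 kcal/mol. That margin comes from the classes counted, most of them cycloadditions, and does not hold for every class: many steps that join two molecules add only about 15 kcal/mol. Narrowed to this class (383 counted steps) the median correction is +18.2 kcal/mol and four in five fall between +17.1 kcal/mol and +19.0 kcal/mol; the step told here stands inside that range. With the class known, add 18.2 kcal/mol to a further step's electronic reaction energy to get the one in free energy, with a margin of 1.1 kcal/mol (how far that range reaches from its median); a margin here is on the correction alone, not on the reaction energy's own accuracy. Worked on this step, the rule by the count of molecules gives -20.2 kcal/mol; computed: -19.4 kcal/mol; 0.8 kcal/mol apart, inside the count's margin of 2.0 kcal/mol. By the class's rule the estimate is -38.3 kcal/mol plus 18.2 kcal/mol, or -20.1 kcal/mol: a gap of 0.7 kcal/mol to the computed -19.4 kcal/mol, inside that rule's margin of 1.1 kcal/mol; of the two the class's rule lands nearer.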